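`C[SiH:4](C)[CH2:7]/[CH:3]=[CH:2]/C1OCCO1`

Si4 carries two methyl groups and a hydrogen, and it is bonded to the methylene carbon C7. C7 is joined to the alkene carbon C3, and the other alkene carbon, C2, bears a dioxolane ring through the acetal carbon of that ring. The step as drawn is `C[SiH:4](C)[CH2:7]/[CH:3]=[CH:2]/C1OCCO1>>C[SiH:4](C)[C@H:2](C1OCCO1)[CH:3]=[CH2:7]`.

The step drawn here, read from left to right, is a 1,3-silyl shift of an allylsilane.

Which bonds have to change? Si4-C7 breaks and Si4-C2 forms. In the drawing, C3-C2 drops to a single bond and C7-C3 rises to a double bond. Si4 keeps both methyl groups and its hydrogen, and C2 keeps the dioxolane ring.

How far does Si4 stand from its old and its new carbon at the transition state? The optimised structure has 2.39 Å for Si4-C2 and 2.34 Å for Si4-C7 at the transition state. The ends of the path give the yardstick: Si4-C7 at 1.91 Å at the reactant end of the path, and Si4-C2 at 1.92 Å at the product end of the path.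

Does the motion across the saddle point involve both bonds? The structure has a single imaginary frequency of 367i cm-1, and of the stretching of the two forming and breaking bonds in the imaginary mode, Si4-C2 makes up 42%.

How far has each bond come in electronic terms? For this question, bond orders are Wiberg bond orders in the IAO basis and charges are IAO charges, at B3LYP-D3(BJ)/def2-SVP. The saddle point shows Si4-C2 with a bond order of 0.24 at the transition state and Si4-C7 with a bond order of 0.25. Here Si4-C2 has covered 26% of the way to its product bond order, and Si4-C7 has covered 73% of the way to its product bond order. At the transition state, Si4-C7 is further along than Si4-C2.

What of the carbon chain between them? It shows C7-C3 with a bond order of 1.31 at the transition state and C3-C2 with a bond order of 1.30.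

Where does the charge sit as silicon travels? The calculation places 0.96 e on Si4 at the reactant end of the path and 1.06 e on Si4 at the transition state. At the receiving carbon it places -0.19 e on C2 at the reactant end of the path and -0.30 e on C2 at the transition state.

Where between reactant and product does this structure lie? Across the two bonds, on average the two forming and breaking bonds stand at 50% of their change in bond order, and the transition state is central.

How many stages does the path show? Here along the path the bonds change in one stage.

How high is the climb? For the energies, barriers are counted from the minimum at the reactant end of the path; unless something else is named they are given in electronic energy, in the gas phase, at ωB97M-V/def2-TZVP//B3LYP-D3(BJ)/def2-SVP. The calculation gives a barrier of 47.4 kcal/mol in electronic energy above the minimum at the reactant end of the path at ωB97M-V/def2-TZVP//B3LYP-D3(BJ)/def2-SVP in the gas phase.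

Where does the step end? The allyl framework closes the step with a -0.9 kcal/mol reaction energy in electronic energy between the minima at the two ends of the path at ωB97M-V/def2-TZVP//B3LYP-D3(BJ)/def2-SVP in the gas phase.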